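What is the barrier of the step `C[C:5](=O)[N:4](C)/[CH:1]=[N:7]/c1cccnc1>>C[C:5](=O)[N:7](c1cccnc1)/[CH:1]=[N:4]/C`, and what does its transition state look like?

Seeing these structures, the forecaster pictured N4, C1, N7 and C5 joined in a ring at the saddle point. As drawn, from left to right, this step is a 1,3-shift of an acyl group between the two nitrogens of an amidine. In the reactant C5, the acetyl carbon, sits on N4, which also carries a methyl group, and N7 carries the pyridyl ring. C1 joins the two nitrogens, with a double bond to N7. In the product C5 sits on N7, and the double bond lies between C1 and N4. C5-N7 forms and C5-N4 breaks, while C1-N7 drops to a single bond and N4-C1 rises to a double bond.

The forecaster reasoned that the saddle point would lose the amide conjugation of the reactant, which should cost energy. It reasoned that N7 would be set close to C5 and that the carbonyl carbon would be a good electrophile, so the cost should stay bounded. The forecaster argued that the acetyl group on the methylated N4 would make the better amide, while in the product the aryl ring on N7 would compete for the lone pair. It expected the pyridyl ring to lose its conjugation with C1-N7 in the product. The forecaster reasoned that these costs would shift the saddle point toward the product. It judged N7 a weak nucleophile next to the pyridyl ring, which should push the saddle point further that way. The forecaster concluded that the transition state would be late. C5-N7 should be the shorter of the two changing bonds there, with C5-N4 stretched beyond it.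

Energies come first. Energies are given in electronic energy at ωB97M-V/def2-TZVP//B3LYP-D3(BJ)/def2-SVP in the gas phase, unless something else is named, and a barrier is counted from the reactant at its lowest located minimum. For the height of this step, the calculation finds a barrier of 41.1 kcal/mol in electronic energy above the reactant at its lowest located minimum at ωB97M-V/def2-TZVP//B3LYP-D3(BJ)/def2-SVP in the gas phase. The blind forecast of 32.0 kcal/mol for the barrier in electronic energy above the reactant at its lowest located minimum at ωB97M-V/def2-TZVP//B3LYP-D3(BJ)/def2-SVP in the gas phase came out 9.1 kcal/mol too low.

Next comes the geometry. The breaking bond sets out from C5-N4 measuring 1.42 Å at the reactant end of the path. The optimised saddle point has C5-N4 measuring 1.81 Å at the transition state. The forecast of 2.00 Å for C5-N4 came out 0.19 Å too long. The forming bond ends as C5-N7 measuring 1.42 Å at the product end of the path. The optimised saddle point shows C5-N7 measuring 1.77 Å at the transition state. The forecast of 1.88 Å for C5-N7 came out 0.11 Å too long, which counts as a hit.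

This structure carries a single imaginary frequency of 320i cm-1. In that mode, C5-N7 makes up 40% of the stretching of the two forming and breaking bonds in the imaginary mode, and C5-N4 makes up 60% of the stretching of the two forming and breaking bonds in the imaginary mode.

How far have the bonds come at the transition state? Charges are IAO charges and bond orders are Wiberg bond orders in the IAO basis, at B3LYP-D3(BJ)/def2-SVP. The nitrogen that takes up the acetyl group begins as N7 with a charge of -0.32 e at the reactant end of the path, and the computed saddle point has N7 with a charge of -0.24 e at the transition state. The nitrogen that gives it up begins as N4 with a charge of -0.15 e at the reactant end of the path, and the computed saddle point has N4 with a charge of -0.23 e at the transition state. The bonds to C5 stand at a C5-N7 bond order of 0.54 and a C5-N4 bond order of 0.50. The bonds to C1 stand at an N4-C1 bond order of 1.53 and a C1-N7 bond order of 1.36. C5-N7 has made 50% of its change in bond order, and C5-N4 has made 54% of its change in bond order. The two forming and breaking bonds have made 52% of their change in bond order on average. The structure has a synchronicity of 0.96 at the transition state. C5-N4 and C5-N7 are about equally far along at the transition state. The blind forecast that the transition state would be late does not hold: the transition state is central.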